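`C[C:4](=O)[O:9][CH:3](C)[NH2:1]`

The bonds to be made and broken lie between the labelled atoms C4, O9, C3 and N1 of this reaction: `C[C:4](=O)[O:9][CH:3](C)[NH2:1]>>C[CH:3]=[O:9].C[C:4](=O)[NH2:1]`. What changes in this step is this: a carbon-nitrogen bond forms, a carbon-nitrogen bond breaks, a carbon-oxygen bond breaks and a carbon-oxygen single bond becomes a double bond; the class of this step holds steps that start from one molecule, taken from two public data sets and computed anew, that share one pattern of such changes with it. Membership goes by the changing bonds and by which of them share an atom, not by what else the molecule bears; the largest member has 10 non-hydrogen atoms.

What is the starting molecule? It is an acetate ester that holds an ester group and an amino group, with the amino group on the carbon that carries the ester oxygen.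

What sits at the reacting atoms? C4 is the carbonyl carbon of the acetate part: it bears a methyl group and the carbonyl oxygen, and it is singly bonded to O9. O9 links C4 to C3. C3 bears a methyl group, one hydrogen and N1. N1 bears two hydrogens.

Which bonds change, and between which atoms? C4-N1 forms, joining the amino nitrogen to the carbonyl carbon. C4-O9 breaks, parting the acetyl unit from the ester oxygen. C3-N1 breaks, parting the nitrogen from its original carbon. C3-O9 rises to a double bond. At the saddle point C4, O9, C3 and N1 form a ring of four atoms.

What comes out? Two molecules: acetaldehyde, whose C3 now bears a double bond to O9, and acetamide, whose C4 now bears N1.

One level throughout, B3LYP-D3(BJ)/def2-SVP, gas phase, geometries and harmonic frequencies included; in this class one molecule passes through the saddle point; each barrier is taken from the minimum at the reactant end of the path. Zero-point energy is what a molecule's vibrations keep at absolute zero; a barrier takes in its change from starting point to saddle point. With zero-point energy the barrier of this step reads 45.7 kcal/mol, in electronic energy 47.2 kcal/mol: they differ by the correction, -1.5 kcal/mol. -1.9 kcal/mol is the median correction over 123 of the class's steps, and -2.9 kcal/mol to -1.2 kcal/mol holds four in five of them; the step told here lies inside that range. Taking 1.9 kcal/mol off the electronic barrier of each of these steps gave the one with zero-point energy to within 1.0 kcal/mol in at least four cases in five: the margin to keep. What the median correction gives here, 45.3 kcal/mol, misses the computed 45.7 kcal/mol by 0.4 kcal/mol: inside the margin.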